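Question: follow the addition of the azide `N#CC[N:7]=[N+:2]=[N-:3]` to the alkene `[CH2:8]=[CH:5]CC#N` along its reaction path, and say where the barrier stands and how the two new bonds come about.

Two bonds have to be made, N7-C8 and N3-C5, and as drawn no bond is broken outright. With labels the reaction is `N#CC[N:7]=[N+:2]=[N-:3].N#CC[CH:5]=[CH2:8]>>N#CC[N:7]1[N:2]=[N:3][C@@H:5](CC#N)[CH2:8]1`. In the azide, N7 is the nitrogen that carries the cyanomethyl group, N2 is the middle nitrogen with the formal positive charge, and N3 is the end nitrogen with the formal negative charge. In the alkene, C8 is the methylene end and C5 is the carbon that bears the other cyanomethyl group. N7 bonds to C8 and N3 bonds to C5, so the product `N#CC[C@H:5]1[CH2:8][N:7](CC#N)[N:2]=[N:3]1` holds a ring made of N7, N2, N3, C5 and C8, with a stereocentre at C5. The formal charges on N2 and N3 are gone in the product. Within the ring, N7-N2 drops to a single bond and C8-C5 drops to a single bond. At the transition state the reacting atoms form a ring of five atoms.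

Three things are open. Where on the path does the transition state lie? How high is the barrier? Do the two new bonds change one after the other or side by side?

Two conventions are needed to read the path. On the bonds, by bond order is meant the Wiberg bond order in the IAO basis. On the energies, barriers are counted from the complex of the two partners; unless something else is named they are given in electronic energy, in the gas phase, at B3LYP-D3(BJ)/def2-SVP.

The walk starts near the reactant end, and what there is to look at is the two gaps between nitrogen and carbon: at 27% of the stretch of the path in which the bonds change the electronic energy at B3LYP-D3(BJ)/def2-SVP in the gas phase is 16.3 kcal/mol above the complex of the two partners, with N7-C8 at 2.29 Å (bond order 0.17), N3-C5 at 2.37 Å (0.16).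

Next comes the position of the saddle point, and the calculation finds that the transition state lies at 46% of the stretch of the path in which the bonds change. The top of the path stands as a barrier in electronic energy above the complex of the two partners at B3LYP-D3(BJ)/def2-SVP in the gas phase that comes to 19.6 kcal/mol. On the same geometries, a second treatment gives a barrier in electronic energy above the complex of the two partners at ωB97M-V/def2-TZVP//B3LYP-D3(BJ)/def2-SVP in the gas phase that comes to 23.6 kcal/mol.

Beyond the top, the same two distances and their bond orders are the thing to look at again, now on the product side: at 74% of the stretch of the path in which the bonds change the electronic energy at B3LYP-D3(BJ)/def2-SVP in the gas phase is 8.7 kcal/mol above the complex of the two partners, with N7-C8 at 1.82 Å (bond order 0.72), N3-C5 at 1.85 Å (0.72).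

That leaves the question of sequence between the two ring-closing bonds, and the computed path settles it: along the path N7-C8 and N3-C5 change together.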